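Three bonds concern us in `CC(C)C[CH2:7][C:8](=O)[N-:5][Cl:2]>>CC(C)C[CH2:7][N:5]=[C:8]=O.[Cl-:2]`: C7-N5 forms, while C7-C8 and N5-Cl2 break. The step drawn here, read from left to right, is a Hofmann rearrangement of an N-haloamide anion to an isocyanate and a halide ion. Let us read the left side slowly. C7 is a methylene carbon carrying a branched alkyl chain, and it is joined to the carbonyl carbon C8. C8 is bonded to N5, which bears the formal negative charge and the chlorine Cl2. On the right, N5 sits between C7 and C8, C8 still holds its oxygen, and Cl2 stands alone as chloride. That leaves us with open questions. Do these changes happen in one event, or does an intermediate lie between the two ends? Does the chlorine leave before the carbon moves, or the other way round?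

The path runs in one stage. What does the saddle point look like? We begin from a C7-C8 distance of 1.54 Å at the reactant end of the path and an N5-Cl2 distance of 1.82 Å. The optimised transition state has C7-N5 at 2.08 Å and C7-C8 at 1.71 Å and N5-Cl2 at 2.48 Å at the transition state.

How far has each bond come? The charges are IAO charges and the bond orders are of Wiberg's kind, in the IAO basis. N5-Cl2 has made 68% of its change in bond order at the transition state, C7-C8 has made 37% of its change in bond order, and C7-N5 has made 27% of its change in bond order. On the sequence, along the path C7-N5 lags behind N5-Cl2, and along the path C7-C8 lags behind N5-Cl2. Where does the saddle stand between the two ends? The saddle point is central, and on average the three forming and breaking bonds stand at 44% of their change in bond order at the transition state.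

Which atom carries the negative charge as the chlorine departs? Cl2 has a charge of -0.16 e on Cl2 at the reactant end of the path and a charge of -0.75 e on Cl2 at the transition state. On N5 we find a charge of -0.54 e on N5 at the reactant end of the path and a charge of -0.33 e on N5 at the transition state. What motion carries the structure across the saddle? We find a single imaginary frequency of 454i cm-1, and in that mode N5-Cl2 makes up 48% of the stretching of the three forming and breaking bonds in the imaginary mode.

Now, how high is the climb? The level here is B3LYP-D3(BJ)/ma-def2-SVP (with p functions on hydrogen) in a conductor-like polarizable continuum model of water and the kind of energy enthalpy, save where another is named; a barrier is measured from the minimum at the reactant end of the path; the geometries were optimised in that medium too. The calculation gives a barrier of 12.9 kcal/mol at B3LYP-D3(BJ)/ma-def2-SVP (with p functions on hydrogen) in a conductor-like polarizable continuum model of water, in enthalpy, above the minimum at the reactant end of the path. And where does the step end? The computed value for that is a reaction energy of -44.8 kcal/mol at B3LYP-D3(BJ)/ma-def2-SVP (with p functions on hydrogen) in a conductor-like polarizable continuum model of water, in enthalpy, between the minima at the two ends of the path. With the geometries unchanged, a better level, ωB97M-V/def2-TZVP, gives this step a reaction energy of -37.7 kcal/mol in enthalpy. For steps of this kind ωB97M-V/def2-TZVP puts the barrier about 6 kcal/mol higher than B3LYP-D3(BJ)/ma-def2-SVP does.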